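Take the drawn structures first. The alkyne `C[C:4]#[C:2]c1ccco1` has two distinct ends: a methyl group sits on C4, and a furan ring sits on C2. Diazomethane, `[CH2:9]=[N+:6]=[N-:8]`, has distinct ends as well: C9 carries two hydrogens, N8 is the terminal nitrogen with the formal negative charge, and N6 in the middle carries the formal positive charge. What must happen? Each end of diazomethane has to find a carbon of the alkyne, and a ring closes. How many ways can they do that? Two. On path 1, C9-C4 forms and N8-C2 forms: `[CH2:9]=[N+:6]=[N-:8].C[C:4]#[C:2]c1ccco1>>C[C:4]1=[C:2](c2ccco2)[N:8]=[N:6][CH2:9]1`. On path 2 the pairing is swapped, C9-C2 forms and N8-C4 forms: `[CH2:9]=[N+:6]=[N-:8].C[C:4]#[C:2]c1ccco1>>C[C:4]1=[C:2](c2ccco2)[CH2:9][N:6]=[N:8]1`. Read the two products and you see what differs: `C[C:4]1=[C:2](c2ccco2)[N:8]=[N:6][CH2:9]1` has N8 on the carbon bearing the furan ring, and `C[C:4]1=[C:2](c2ccco2)[CH2:9][N:6]=[N:8]1` has C9 there. Each product holds a five-membered ring.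

Which pairing would you pick from the structures alone? Let us hear a blind forecast. The forecaster reasoned that C9 would be the nucleophilic end of diazomethane. It reasoned that the furan ring would push the larger lobe of the empty orbital of the alkyne onto C4, so C9 should bond to C4 while N8 should close onto C2. The forecaster argued that attack of C9 on C4 would let the furan ring delocalize the character developing at C2. It thought that on path 2 C9 and its two hydrogens would come up against the furan ring. The forecaster expected that path 1 would have the lower barrier, and it guessed a size for the gap.

Unless something else is named, an energy here is an electronic energy at ωB97M-V/def2-TZVP on geometries from B3LYP-D3(BJ)/def2-SVP in the gas phase and a barrier is counted from the separated molecules. Now to the two barriers: the blind forecast that path 1 would have the lower barrier does not hold: the barrier in electronic energy above the separated molecules at ωB97M-V/def2-TZVP//B3LYP-D3(BJ)/def2-SVP in the gas phase on path 2, 16.0 kcal/mol, is lower than that on path 1, 18.5 kcal/mol. The blind forecast of 2.5 kcal/mol for the gap by which path 1 would lie below the other, both barriers taken in electronic energy above the separated molecules at ωB97M-V/def2-TZVP//B3LYP-D3(BJ)/def2-SVP in the gas phase, came out 5.0 kcal/mol too large. Where does that leave the fork? Path 2 is favoured over path 1, of the paths computed, and the barrier in electronic energy above the separated molecules at ωB97M-V/def2-TZVP//B3LYP-D3(BJ)/def2-SVP in the gas phase of path 2 lies 2.5 kcal/mol below that of path 1.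

Now walk each path up to its saddle point. At both, the reacting atoms form a ring of five atoms. By bond order is meant the Wiberg bond order in the IAO basis, by charge the IAO charge, at B3LYP-D3(BJ)/def2-SVP. How long are the forming bonds there? The optimised structure has 2.21 Å for C9-C4 and 2.42 Å for N8-C2 at the transition state of path 1. Its rival shows 2.26 Å for C9-C2 and 2.35 Å for N8-C4 at the transition state of path 2. How far along does that place the two saddle points? The transition state is early in both paths.

What about the charges at these two points? Begin with the methylene carbon: the charge on C9 at the transition state of path 1, -0.30 e, and that at the transition state of path 2, -0.28 e, are about the same. Then comes the terminal nitrogen, where the charge on N8 at the transition state of path 1, -0.07 e, is more positive than that at the transition state of path 2, -0.11 e. And the alkyne? The calculation places -0.12 e on C2 at the transition state of path 1 and -0.04 e on C4. The same two carbons in the rival saddle point carry -0.11 e on C2 at the transition state of path 2 and -0.05 e on C4.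

Now go to the far end of each path, the two five-membered rings. The reaction energy in electronic energy between the separate, relaxed molecules of the two sides at ωB97M-V/def2-TZVP//B3LYP-D3(BJ)/def2-SVP in the gas phase on path 2, -58.6 kcal/mol, is lower than that on path 1, -57.4 kcal/mol. One comparison remains: the barrier in electronic energy above the separated molecules at B3LYP-D3(BJ)/def2-SVP in the gas phase on path 1, 15.3 kcal/mol, is higher than that on path 2, 12.6 kcal/mol.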